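Which bonds change when this pyrone meets this alkyne, and how high is the barrier on the way?

That is a good thing to ask, and the place to start is the reactant end, with the two molecules as drawn: `O=c1o[c:6](-c2ccccc2)[cH:8][cH:7][cH:1]1.CS[C:4]#[CH:5]>>CS[C:4]1=[CH:5][C@H:1]2C(=O)O[C@:6]1(c1ccccc1)[CH:8]=[CH:7]2`. As drawn, from left to right, this step is a Diels-Alder reaction of a 2-pyrone with an alkyne.

Take the pyrone, `O=c1[cH:1][cH:7][cH:8][c:6](-c2ccccc2)o1`. It is a six-membered ring that holds one oxygen atom, with a carbonyl carbon right beside that oxygen. Walk round the ring from the carbonyl carbon. C1 carries a hydrogen, then come C7 and C8, each with a hydrogen of its own, and then C6, which carries the phenyl group and is bonded to the ring oxygen. The carbon chain C1, C7, C8, C6 therefore has C1 and C6 at its two ends.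

Now the alkyne, `[CH:5]#[C:4]SC`. Its triple bond joins C4 and C5. C4 carries the methylthio group through sulfur, and C5 carries a hydrogen.

Look across the arrow at the product, `CS[C:4]1=[CH:5][C@@H:1]2[CH:7]=[CH:8][C@@:6]1(c1ccccc1)OC2=O`. There C1 is bonded to C5, and C6 is bonded to C4. Two bonds form: C1-C5 and C6-C4. Each of C1 and C6 now holds four single bonds, one of them to a new neighbour. The carbonyl carbon and the ring oxygen remain bonded to each other and now form a bridge between C1 and C6. C4-C5 is drawn as a double bond in the product, and so is C7-C8, while C1-C7 and C8-C6 are drawn as single bonds.

Now for the numbers. What follows is electronic energy at B3LYP-D3(BJ)/def2-SVP in the gas phase wherever nothing else is named, with each barrier counted from the complex of the two partners. For the bonds, the bond orders are of Wiberg's kind, in the IAO basis and the charges are IAO charges.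

On the climb, how far apart are C1 and C5, and C6 and C4? 26% into the stretch of the path in which the bonds change, the electronic energy at B3LYP-D3(BJ)/def2-SVP in the gas phase stands at 22.8 kcal/mol above the complex of the two partners; C1-C5 is 2.26 Å long (bond order 0.21), C6-C4 is 2.54 Å long (0.13).

Where does the transition state lie? The transition state lies at 40% of the stretch of the path in which the bonds change. Judged by how far the bond changes have come, the transition state is early.

How high is the barrier? The calculation gives a 25.2 kcal/mol barrier in electronic energy above the complex of the two partners at B3LYP-D3(BJ)/def2-SVP in the gas phase, with a 28.0 kcal/mol barrier in electronic energy above the complex of the two partners at ωB97M-V/def2-TZVP//B3LYP-D3(BJ)/def2-SVP in the gas phase right beside it. Along the path the bonds change in one stage.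

What do C1-C5 and C6-C4 look like on the other side of the barrier? 96% into the stretch of the path in which the bonds change, the electronic energy at B3LYP-D3(BJ)/def2-SVP in the gas phase stands at 11.7 kcal/mol below the complex of the two partners; C1-C5 is 1.56 Å long (bond order 0.94), C6-C4 is 1.74 Å long (0.86). At 96% of that stretch the path is not yet at its end: the energy there lies 13.6 kcal/mol above the minimum at the product end of the path. The step is computed to have a -25.3 kcal/mol reaction energy in electronic energy between the minima at the two ends of the path at B3LYP-D3(BJ)/def2-SVP in the gas phase.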